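In `COC(=O)c1ccc([C:6]2=[C:9](C)[CH2:8]O[CH2:1]2)cc1>>COC(=O)c1ccc(-[c:6]2[c:9](C)[cH:8]o[cH:1]2)cc1.[H][H]`, C1 and C8 are the two ring carbons bonded to the ring oxygen, and each carries a hydrogen that leaves: H1 on C1 and H8 on C8. C6 bears the aryl group with its para ester group, and C9 bears a methyl group. The step drawn here, read from left to right, is a loss of dihydrogen from a five-membered ring (a 1,4-elimination across the ring). As drawn, H8-C8 and C1-H1 break and H8-H1 forms; C9-C6 drops to a single bond, while C8-C9 and C6-C1 each rise to a double bond.

From these structures one would expect a tight transition state, with the two hydrogens leaning toward each other across the ring. The forecaster reasoned that the breaking bonds would have to bend before the new ring could offer any stabilisation. The ring oxygen should ease the climb slightly by weakening the adjacent carbon-hydrogen bonds. The forecaster judged that the aryl and methyl groups would give a small extra help, with neither strongly coupled to the breaking bonds. The forecaster reasoned that two carbon-hydrogen bonds would be exchanged for the bond between the hydrogens and one further ring double bond. It expected the new furan ring to recover much of that cost, but it expected the balance in electronic energy to stay uphill.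

For the numbers, energies are given in electronic energy at ωB97M-V/def2-TZVP//B3LYP-D3(BJ)/def2-SVP in the gas phase, unless something else is named, and a barrier is counted from the reactant at its lowest located minimum. The calculation finds a 54.0 kcal/mol barrier in electronic energy above the reactant at its lowest located minimum at ωB97M-V/def2-TZVP//B3LYP-D3(BJ)/def2-SVP in the gas phase. The blind forecast of 48.0 kcal/mol for the barrier in electronic energy above the reactant at its lowest located minimum at ωB97M-V/def2-TZVP//B3LYP-D3(BJ)/def2-SVP in the gas phase lies 6.0 kcal/mol under the calculated value.

The same saddle point can be quoted in other kinds of energy. The first step along that ladder brings a 49.4 kcal/mol barrier in electronic energy with zero-point energy above the reactant at its lowest located minimum at ωB97M-V/def2-TZVP//B3LYP-D3(BJ)/def2-SVP in the gas phase. Next comes a 49.0 kcal/mol barrier in enthalpy above the reactant at its lowest located minimum at ωB97M-V/def2-TZVP//B3LYP-D3(BJ)/def2-SVP in the gas phase. The free energy of activation is the difference in free energy between the transition state and the reactant, the quantity that enters a rate expression. The harmonic treatment gives a 50.0 kcal/mol barrier in free energy (harmonic, 1 atm) above the reactant at its lowest located minimum at ωB97M-V/def2-TZVP//B3LYP-D3(BJ)/def2-SVP in the gas phase. The low modes, handled after Grimme, give a 49.9 kcal/mol barrier in free energy (low modes after Grimme, 1 atm) above the reactant at its lowest located minimum at ωB97M-V/def2-TZVP//B3LYP-D3(BJ)/def2-SVP in the gas phase. The other standard state then gives a 50.0 kcal/mol barrier in free energy (harmonic, 1 M) above the reactant at its lowest located minimum at ωB97M-V/def2-TZVP//B3LYP-D3(BJ)/def2-SVP in the gas phase and a 49.9 kcal/mol barrier in free energy (low modes after Grimme, 1 M) above the reactant at its lowest located minimum at ωB97M-V/def2-TZVP//B3LYP-D3(BJ)/def2-SVP in the gas phase.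

The next question is how far the level of theory moves this climb. Keeping the structures of the saddle point and of the minima on both sides as B3LYP-D3(BJ)/def2-SVP gave them, the barrier in electronic energy above the reactant at its lowest located minimum in the gas phase is 51.1 kcal/mol at B3LYP-D3(BJ)/def2-SVP, 56.2 kcal/mol at M06-2X/6-31G(d), 55.6 kcal/mol at M06-2X/def2-TZVP, 55.4 kcal/mol at ωB97X-D/def2-TZVP and 54.0 kcal/mol at ωB97M-V/def2-TZVP. Going from B3LYP-D3(BJ)/def2-SVP to M06-2X/6-31G(d)//B3LYP-D3(BJ)/def2-SVP, in electronic energy in the gas phase, raises the barrier, counted from the reactant at its lowest located minimum, by 5.2 kcal/mol. Going from B3LYP-D3(BJ)/def2-SVP to M06-2X/def2-TZVP//B3LYP-D3(BJ)/def2-SVP, in electronic energy in the gas phase, raises the barrier, counted from the reactant at its lowest located minimum, by 4.6 kcal/mol. Going from B3LYP-D3(BJ)/def2-SVP to ωB97X-D/def2-TZVP//B3LYP-D3(BJ)/def2-SVP, in electronic energy in the gas phase, raises the barrier, counted from the reactant at its lowest located minimum, by 4.3 kcal/mol.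

Solvent enters last. Going from the gas phase to a conductor-like polarizable continuum model of acetonitrile at B3LYP-D3(BJ)/def2-SVP, in electronic energy, moves the barrier, counted from the reactant at its lowest located minimum, by 0.2 kcal/mol, which counts as about the same, and going from the gas phase to the SMD (solvation model based on density) continuum model of acetonitrile at B3LYP-D3(BJ)/def2-SVP, in electronic energy, moves the barrier, counted from the reactant at its lowest located minimum, by 0.3 kcal/mol, which counts as about the same. Going from the gas phase to a conductor-like polarizable continuum model of toluene at B3LYP-D3(BJ)/def2-SVP, in electronic energy, moves the barrier, counted from the reactant at its lowest located minimum, by 0.1 kcal/mol, which counts as about the same, and going from the gas phase to the SMD (solvation model based on density) continuum model of toluene at B3LYP-D3(BJ)/def2-SVP, in electronic energy, moves the barrier, counted from the reactant at its lowest located minimum, by 0.3 kcal/mol, which counts as about the same.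

What remains is where the step leads. The geometry's own level gives a 13.2 kcal/mol reaction energy in electronic energy between the minima at the two ends of the path at B3LYP-D3(BJ)/def2-SVP in the gas phase. The step closes with a 14.5 kcal/mol reaction energy in electronic energy between the minima at the two ends of the path at ωB97M-V/def2-TZVP//B3LYP-D3(BJ)/def2-SVP in the gas phase. The products stand at a 15.7 kcal/mol reaction energy in electronic energy between the separate, relaxed molecules of the two sides at ωB97M-V/def2-TZVP//B3LYP-D3(BJ)/def2-SVP in the gas phase. The blind forecast of 12.0 kcal/mol for the reaction energy in electronic energy between the separate, relaxed molecules of the two sides at ωB97M-V/def2-TZVP//B3LYP-D3(BJ)/def2-SVP in the gas phase lies 3.7 kcal/mol under the calculated value.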